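A forecaster was handed the drawn structures, the bonds that change, the level, the medium and the question, and saw none of the calculation's numbers. Everything a synthetic chemist looks at on a drawing was there on the page, and every energy was hidden.

The step as drawn is `C[c:8]1[cH:5][cH:6]c(=O)o[cH:2]1.Br[C:3]#[CH:9]>>C[C:8]1=[CH:5][C@H:6]2C(=O)O[C@@H:2]1[CH:9]=[C:3]2Br`. As drawn, from left to right, this step is a Diels-Alder reaction of a 2-pyrone with an alkyne. Partner A is `C[c:8]1[cH:5][cH:6]c(=O)o[cH:2]1`, which bears C2, C5, C6 and C8, and partner B is `[CH:9]#[C:3]Br`, which bears C3 and C9.

Walk round the ring of partner A. C8 carries the methyl group and is joined to C2 and C5. C2 sits next to the ring oxygen, C6 sits next to the carbonyl carbon, and C5 lies between C6 and C8. In partner B, C3 carries the bromine and C9 carries a hydrogen. The ends of the four-carbon stretch are C2 and C6, so those are the atoms that must reach across to the alkyne. Two bonds form, C6-C3 and C2-C9, and no bond is marked as breaking. In the product C5-C8 rises to a double bond, C3-C9 is drawn as a double bond with the bromine still on C3, and the ester group stays on as a bridge between C2 and C6.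

From these drawings the forecaster reasoned that the ring oxygen would feed electrons into C2, and so mistook C2 for the nucleophilic end of the diene, which in this pyrone is C6. In the same vein it reasoned that the carbonyl group would draw electrons from C6. The forecaster thought that bromine would leave C9 as the more electrophilic alkyne carbon. On that view of the pyrone, pairing C2 with C9 should let C2-C9 run ahead, and C6-C3 should trail it. So the forecaster expected C2-C9 to be the tighter contact at the saddle point and C6-C3 the looser one. On the climb itself, the forecaster reasoned that the pyrone ring would be reluctant to give up its stabilization. A halogenated alkyne with no strong activating group was thought to be only a moderate partner. Both points should weigh on the barrier counted from the complex. The forecaster pictured one bond fairly advanced and the other still long. The forecaster concluded that the saddle point would stand centrally between reactant and product.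

Now the optimised saddle point. The structure has C2-C9 measuring 2.19 Å at the transition state. The forecast of 2.15 Å for C2-C9 was 0.04 Å too short, which counts as a hit. Across the ring it has C6-C3 measuring 2.36 Å. The forecast of 2.45 Å for C6-C3 was 0.09 Å too long, which counts as a hit. For scale, the path closes with C6-C3 measuring 1.52 Å at the product end of the path and C2-C9 measuring 1.52 Å.

Distances tell a chemist where the atoms sit, and a second reading of the same structure counts the bonding between them. By bond order is meant the Wiberg bond order in the IAO basis, by charge the IAO charge, at B3LYP-D3(BJ)/def2-SVP. The two new links show C2-C9 with a bond order of 0.34 at the transition state and C6-C3 with a bond order of 0.26. Among the ring bonds of partner A stand C5-C8 with a bond order of 1.39, C6-C5 with a bond order of 1.45 and C8-C2 with a bond order of 1.35. Between the two alkyne carbons the calculation has C3-C9 with a bond order of 2.46.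

How far have the new bonds come? C2-C9 stands at 34% of its change in bond order, and C6-C3 stands at 27% of its change in bond order. The two forming bonds have made 30% of their change in bond order on average. Along the path the bonds change in one stage, with a synchronicity of 0.88 at the transition state. The blind forecast that the transition state would be central does not hold: the saddle point is early.

That leaves the energy, which is what decides how hard a chemist must push this step. Unless something else is named, an energy here is an electronic energy at ωB97M-V/def2-TZVP on geometries from B3LYP-D3(BJ)/def2-SVP in the gas phase, and a barrier is counted from the complex of the two partners. Start with the orbitals. Partner A has the HOMO of partner A at -6.5 eV at B3LYP-D3(BJ)/def2-SVP and the LUMO of partner A at -1.8 eV at B3LYP-D3(BJ)/def2-SVP. Partner B has the HOMO of partner B at -7.4 eV at B3LYP-D3(BJ)/def2-SVP and the LUMO of partner B at 0.0 eV at B3LYP-D3(BJ)/def2-SVP. Across the pair, the gap from the HOMO of partner A to the LUMO of partner B at B3LYP-D3(BJ)/def2-SVP, 6.5 eV, is larger than the gap from the HOMO of partner B to the LUMO of partner A at B3LYP-D3(BJ)/def2-SVP, 5.6 eV.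

Next comes the price of reshaping the molecules for the meeting. The pyrone ring asks 17.3 kcal/mol of electronic energy to distort partner A into its transition-state shape at B3LYP-D3(BJ)/def2-SVP in the gas phase. The alkyne asks 14.9 kcal/mol of electronic energy to distort partner B into its transition-state shape at B3LYP-D3(BJ)/def2-SVP in the gas phase. On the other side of the ledger stands an electronic interaction energy of -13.4 kcal/mol between the two distorted partners at the transition state at B3LYP-D3(BJ)/def2-SVP in the gas phase. Seen from the far ends of the approach, the calculation has a barrier in electronic energy above the separated molecules at B3LYP-D3(BJ)/def2-SVP in the gas phase that comes to 18.7 kcal/mol. For the whole step it finds a -43.6 kcal/mol reaction energy in electronic energy between the minima at the two ends of the path at ωB97M-V/def2-TZVP//B3LYP-D3(BJ)/def2-SVP in the gas phase.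

The climb itself comes out as a barrier in electronic energy above the complex of the two partners at ωB97M-V/def2-TZVP//B3LYP-D3(BJ)/def2-SVP in the gas phase that comes to 26.3 kcal/mol. The blind forecast of 27.0 kcal/mol for the barrier in electronic energy above the complex of the two partners at ωB97M-V/def2-TZVP//B3LYP-D3(BJ)/def2-SVP in the gas phase was 0.7 kcal/mol too high, which counts as a hit.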